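Let us start with what the forecaster has in front of it and what it lacks. It sees the two drawn structures, the reactant `c1ccc(C[C@H:2]([C:1]#[CH:7])[O:5][CH:4]=[CH2:3])cc1` and the product `c1ccc(C[CH:2]=[C:1]=[CH:7][CH2:3][CH:4]=[O:5])cc1`, the list of bonds that change, and the method and medium. It sees no energy, no distance and no bond order. On the board we can read the same things. C2 carries the benzyl group, the alkyne carbon C1 and the ether oxygen O5. O5 is joined to the vinyl carbon C4, and C4 to the methylene end C3. At the other end of the chain sits the alkyne terminus C7. In the product C3-C7 is a new bond and O5-C2 is lost. What remains is an aldehyde at C4 and an allene running over C2, C1 and C7. The reacting atoms C7, C1, C2, O5, C4 and C3 close a ring of six atoms at the transition state.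

Now the reasoning from the structures alone. The forecaster reasoned that no charges need to be separated, so both bond changes should happen in one pericyclic event. It thought the benzyl group would help the loosening carbon-oxygen bond a little, but that its electronic effect should be small because it is not conjugated with the reacting atoms. The forecaster argued that an alkyne terminus should be a somewhat poorer partner for bond formation than an alkene terminus, which would raise the barrier somewhat. From this it expected a barrier of the kind that belongs to a thermal rearrangement without a catalyst. For the geometry, the forecaster pictured a clearly stretched carbon-oxygen bond, and it expected the new carbon-carbon bond to be still rather long. The forecaster judged the whole to be balanced, so its guess for the position of the transition state was central.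

We turn to the calculation and begin with the geometry of the saddle point. On the course of the reaction, the path has a single stage. The carbon-carbon contact comes next on our board: the optimised structure has C3-C7 at 2.19 Å at the transition state, on its way to C3-C7 at 1.52 Å at the product end of the path. The blind forecast of 2.20 Å for C3-C7 at the transition state was 0.01 Å too long, which counts as a hit. The ether bond starts as O5-C2 at 1.42 Å at the reactant end of the path, and at the saddle point we find O5-C2 at 1.77 Å at the transition state. For this second distance, the forecast of 1.95 Å for O5-C2 was 0.18 Å too long.

Now we need an energy, and a convention for it: energies are given in free energy (low modes after Grimme, 1 atm) at M06-2X/def2-TZVP//B3LYP-D3(BJ)/def2-SVP in the gas phase, unless something else is named, and a barrier is counted from the reactant at its lowest located minimum. The climb from the propargyl vinyl ether comes out as a 30.2 kcal/mol barrier in free energy (low modes after Grimme, 1 atm) above the reactant at its lowest located minimum at M06-2X/def2-TZVP//B3LYP-D3(BJ)/def2-SVP in the gas phase. The blind forecast of 31.0 kcal/mol for the barrier in free energy (low modes after Grimme, 1 atm) above the reactant at its lowest located minimum at M06-2X/def2-TZVP//B3LYP-D3(BJ)/def2-SVP in the gas phase was 0.8 kcal/mol too high, which counts as a hit. Beyond the saddle point, the calculation finds a -21.0 kcal/mol reaction energy in free energy (low modes after Grimme, 1 atm) between the separate, relaxed molecules of the two sides at M06-2X/def2-TZVP//B3LYP-D3(BJ)/def2-SVP in the gas phase.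

What is left is the question of where on the path the saddle point lies, and for that we look at bond orders. A word on definitions: the charges are IAO charges and the bond orders are of Wiberg's kind, in the IAO basis, at B3LYP-D3(BJ)/def2-SVP. The two bonds of the drawn change appear as C3-C7 with a bond order of 0.34 at the transition state and O5-C2 with a bond order of 0.53. Around the rest of the ring we read C4-O5 with a bond order of 1.33, C2-C1 with a bond order of 1.31 and C3-C4 with a bond order of 1.53. The former triple bond stands as C1-C7 with a bond order of 2.46. Expressed as progress, C3-C7 has covered 34% of the way to its product bond order, and O5-C2 has covered 43% of the way to its product bond order. Over both, the two forming and breaking bonds have made 39% of their change in bond order on average. As to the position, the blind forecast that the transition state would be central does not hold: this is an early transition state.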